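In `O=[c:2]1[o:9][c:8](-c2ccc(-c3ccccc3Cl)s2)[n:7][s:5]1` the ring carbon C8 carries a thiophene ring, attached through a thiophene carbon next to sulfur, and the thiophene carbon on the other side of that sulfur bears a chlorophenyl group, with the chlorine ortho to the bond between the two aromatic rings. C2 is a carbonyl carbon with an exocyclic oxygen, and it stands between the ring oxygen O9 and the ring sulfur S5. N7 lies between C8 and S5, so sulfur and nitrogen are directly bonded, while O9 links C2 to C8. The heterocycle has five ring atoms, and none of them bears a hydrogen.

The other side of the arrow holds `O=[C:2]=[O:9]` and `Clc1ccccc1-c1ccc([C:8]#[N+:7][S-:5])s1`. Carbon dioxide takes C2, its exocyclic oxygen and O9 out of the ring. What remains is a chain of S5, N7 and C8, a nitrile sulfide, with the thiophene still on C8. The thiophene and the chlorophenyl group are the same on both sides of the arrow.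

Reading across the arrow, two ring bonds must break: C8-O9 and S5-C2. Carbon dioxide has two double bonds to its carbon, so C2-O9 rises to a double bond. C8-N7 is drawn as a triple bond in the product, with a positive formal charge on N7 and a negative one on S5. Each of the two products is neutral overall, and no bond forms between atoms that were apart in the ring. How high is the saddle point that connects this ring to the two fragments?

Each number in a solvent rests on single points at the gas-phase geometries, in electronic energy at B3LYP-D3(BJ)/def2-SVP, and is set against the gas phase; the barrier is counted from the minimum at the reactant end of the path; up to 0.5 kcal/mol counts as about the same. The calculation finds a barrier of 33.5 kcal/mol in the gas phase for this fragmentation. With the conductor-like model, acetonitrile lowers the barrier by 1.0 kcal/mol; toluene lowers it by 0.5 kcal/mol: the second counts as about the same as in the gas phase. As drawn, the chlorine stands on the benzene ring, outside the heterocycle. With SMD, acetonitrile lowers the barrier by 1.0 kcal/mol; toluene lowers it by 0.7 kcal/mol. For each solvent the two continuum models, the conductor-like one and SMD, give barriers within 0.5 kcal/mol of each other. By charge is meant the IAO charge. The labelled atoms are the ring atoms C2, S5, N7, C8 and O9 as drawn in the reactant: C8-O9 and S5-C2 break, C2-O9 rises to a double bond, and C8-N7 becomes the triple bond of the product. Signs aside, the labelled atoms bear 0.21 e less charge at the transition state than at the reactant end of the path. Take 100 steps computed alike whose labelled atoms bear over 0.10 e less charge, signs aside, at the transition state: acetonitrile in the conductor-like model lowers the barrier in 31 of them, leaves it about the same in 35 and raises it in 34; this step is among the 31 with the lower barrier; in SMD acetonitrile lowers this step's barrier. With the geometries unchanged, a better level, ωB97M-V/def2-TZVP, gives this step a gas-phase barrier of 41.8 kcal/mol.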